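The forecaster thought first of a carbene on seeing `[H]/N=[C:7](/C)[CH:5](C)[C-:1]=[NH2+:9]`. It reasoned that the negative C1 next to the positive N9 was one way of drawing a carbene carbon that leans on the lone pair of its amino group. The structures themselves say what must happen. C7, the imine carbon, is bonded to C5 at the start and to C1 at the end, as `[H]/N=[C:7](C)\[C:1]([NH2:9])=[CH:5]/C` shows. So C7-C5 breaks and C1-C7 forms, and the three carbons C1, C5 and C7 make up a ring of three atoms while the group moves across. In the drawn product C1-C5 rises to a double bond, and C1-N9 drops to a single bond.

The forecaster reasoned that turning a carbene into an alkene should release a great deal of energy. From this it concluded that the transition state would come early and would still look like the starting carbene. On the barrier the forecaster argued in two directions. It thought that the migrating carbon, with its double bond to nitrogen, could bridge C5 and C1 at a smaller cost than a saturated group would pay. It also thought that the amino group on C1 would make the empty orbital there less available, and that this should push the barrier up. The forecaster judged that the two effects would leave a climb that is easy to manage. For the geometry the forecaster pictured an early bridge. The new bond to C1 was expected to be still long, while the old bond to C5 was expected to be stretched but still partly in place.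

Now the calculated geometry of the saddle point. The calculation gives C1-C7 at 1.76 Å and C7-C5 at 1.83 Å at the transition state, with a single imaginary frequency of 583i cm-1. For the bonding a convention is needed: charges are IAO charges and bond orders are Wiberg bond orders in the IAO basis, at B3LYP-D3(BJ)/def2-SVP. On that footing the calculation gives a C1-C7 bond order of 0.58 at the transition state and a C7-C5 bond order of 0.53. As for the course of the migration, the path has a single stage, and on average the two forming and breaking bonds stand at 51% of their change in bond order at the transition state.

The energies come next, and here the level is ωB97M-V/def2-TZVP//B3LYP-D3(BJ)/def2-SVP in the gas phase and the energies are given in electronic energy, unless something else is named; a barrier is counted from the minimum at the reactant end of the path. The calculation gives a 33.3 kcal/mol barrier in electronic energy above the minimum at the reactant end of the path at ωB97M-V/def2-TZVP//B3LYP-D3(BJ)/def2-SVP in the gas phase. For the whole step it gives a reaction energy of -30.7 kcal/mol in electronic energy between the minima at the two ends of the path at ωB97M-V/def2-TZVP//B3LYP-D3(BJ)/def2-SVP in the gas phase.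

That leaves the four items to check one by one. On the position of the saddle point along the path: the blind forecast that the transition state would be early does not hold: the transition state is central. On the forming bond: the blind forecast of 2.05 Å for C1-C7 at the transition state came out 0.29 Å too long. On the breaking bond: the forecast of 1.80 Å for C7-C5 came out 0.03 Å too short, which counts as a hit. On the height of the climb: the blind forecast of 17.0 kcal/mol for the barrier in electronic energy above the minimum at the reactant end of the path at ωB97M-V/def2-TZVP//B3LYP-D3(BJ)/def2-SVP in the gas phase came out 16.3 kcal/mol too low.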